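`Brc1ccc([C:7]([C:2]2=[C:9]([CH3:8])CCC2)=[O:1])cc1`

Which bonds change in this step, and what barrier does the calculation give for it? In the reactant, C7 is a carbonyl carbon that carries O1, a para-bromophenyl group and C2. C2 is doubly bonded to C9, and both atoms belong to a five-membered carbon ring whose other three members are methylene groups. C9 also carries the methyl carbon C8, and H8 is one of the three hydrogens on C8. The reaction as drawn is `Brc1ccc([C:7]([C:2]2=[C:9]([CH3:8])CCC2)=[O:1])cc1>>Brc1ccc(/[C:7](=[C:2]2\CCC[C:9]2=[CH2:8])[OH:1])cc1`. As drawn, from left to right, this step is a [1,5] sigmatropic shift of hydrogen from a methyl group, cis to the carbonyl group, to the oxygen of an enone or enal, giving a dienol. H8 passes from carbon to oxygen: the H8-C8 bond breaks and the H8-O1 bond forms. O1, C7, C2, C9 and C8 make an unbroken chain, and along it the double bonds shift: C8-C9 rises to a double bond, C9-C2 drops to a single bond, C2-C7 rises to a double bond and C7-O1 drops to a single bond. The product has a hydroxyl group on C7, next to the para-bromophenyl group, and a terminal methylene group on C9; its two double bonds both stand outside the ring, on the neighbouring ring atoms C2 and C9. On geometries from B3LYP-D3(BJ)/def2-SVP throughout: electronic energies in the gas phase, with barriers from the reactant at its lowest located minimum. From B3LYP-D3(BJ)/def2-SVP to B3LYP-D3(BJ)/def2-TZVP this step's barrier goes from 28.2 kcal/mol to 29.9 kcal/mol: by +1.7 kcal/mol. Computed alike, 225 steps of its class show a median move of +1.1 kcal/mol; eight of ten are found in the span from +0.7 kcal/mol to +1.7 kcal/mol: this step lies at the upper edge of that span. With the median of the class added, the barrier at B3LYP-D3(BJ)/def2-SVP met the one at B3LYP-D3(BJ)/def2-TZVP within 0.6 kcal/mol in eight of ten or more of the counted steps; the same sum and allowance serve for a next step computed alike. If nothing is added, this step's barrier at B3LYP-D3(BJ)/def2-SVP is 1.7 kcal/mol off the one at B3LYP-D3(BJ)/def2-TZVP; the sum with the median is 29.3 kcal/mol, 0.6 kcal/mol the distance left: within the allowance. The 225 steps counted include this step.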